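How far along its path does the saddle point of this step lie, and where does that place the step among the others of its class?

In `[CH:8]#[N+:5][NH-:1].COC[C:6]#[N:2]>>COC[c:6]1[nH:1][n:5][cH:8][n:2]1`, the one carbon group on a reacting atom sits on C6: a methoxymethyl group, whose methylene carbon is bonded to C6 and carries the methoxy oxygen. C8 bears one hydrogen and N1 bears one hydrogen, and neither carries any other group. N5 bears no hydrogen and no group; it stands between C8 and N1 and holds the formal positive charge, while N1 holds the formal negative charge. N2 is the terminal nitrogen of the cyano group and is bonded to C6 alone.

As drawn, from left to right, this step is a 1,3-dipolar cycloaddition of a nitrile imine to a nitrile.

The nitrile imine is the chain of C8, N5 and N1, drawn with a triple bond between C8 and N5 and a single bond between N5 and N1. The nitrile offers its cyano group, drawn with a triple bond between C6 and N2. Two bonds form. C8-N2 joins the carbon of the nitrile imine to the nitrogen of the nitrile, and N1-C6 joins the terminal nitrogen of the nitrile imine to the carbon of the nitrile. No bond breaks as drawn. At the saddle point the reacting atoms form a ring of five atoms.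

The product is a ring of five atoms, three of them nitrogen and two of them carbon. Going round it, C6 is bonded to N1, N1 to N5, N5 to C8, C8 to N2, and N2 to C6. C8-N5 and N2-C6, triple bonds in the reactants, are ring bonds in the product. The hydrogen on N1 and the hydrogen on C8 stay where they were drawn, and the methoxymethyl group stays on C6 with none of its own bonds changing. The product as drawn carries no formal charge.

Energies are electronic, at B3LYP-D3(BJ)/def2-SVP in the gas phase, counted from the complex of the two partners; how far a bond has come means the share made of its change in Wiberg bond order between the path's two ends. The barrier comes to 11.4 kcal/mol, the reaction energy to -77.5 kcal/mol. At the saddle point C8-N2 measures 2.09 Å (bond order 0.30) and N1-C6 measures 2.31 Å (bond order 0.20). The 47 steps of its class, computed alike, have a median of 17% for how far the two forming bonds have come at the saddle point, and eight of ten lie between 15% and 18%; here it is 19% on the mean: this step lies at the upper edge of that span, within a point of its end. Halved at the median of their reaction energies, -78.0 kcal/mol, these steps show a median of 17% at the saddle points of the more downhill half and of 17% in the other half: within a point of each other: in this class the two halves do not part; this step is of the less downhill half. Beside two other classes computed alike, from the most downhill on, each with its median reaction energy and the median of how far the bonds have come at its saddle points: this step's class, 47 steps: -78.0 kcal/mol, 17%; a transfer of two hydrogens from formic acid to a carbonyl group, drawn as one step, 131 steps: -17.1 kcal/mol, 42%; a [3,3]-sigmatropic shift of an allylic azide (Winstein rearrangement), 47 steps: +3.7 kcal/mol, 53%. On a next step of this step's class allow for 2 points to either side of the class's median: eight of ten or more of its steps lie within that.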